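I start with what is drawn. The open chain is `C/[C:8](N)=[CH:9]/[C:4](O)=[C:5](/C)O`. Four carbons matter: C8, C9, C4, C5, in that order along the chain. C8 carries a methyl group and an amino group. C9 carries only a hydrogen. C4 carries a hydroxyl group. C5 carries a methyl group and a second hydroxyl group. Two double bonds are drawn, one at each end of the chain, joined by a single bond in the middle.

The product is `C[C:8]1(N)[CH:9]=[C:4](O)[C:5]1(C)O`. The two ends of the chain are now linked, so the four carbons make a ring of four. C5-C8 forms. C4-C5 drops to a single bond. C8-C9 drops to a single bond. C4-C9 rises to a double bond. I count one new bond and three shifted ones, and nothing is cut.

What would one expect without any number? The forecaster reasoned that the two ends must twist while the middle bond contracts. It reasoned that the small ring should make itself felt already at the top of the climb. The forecaster argued that the amino and hydroxyl groups feed into the open conjugated chain, and that this benefit would go once both ends become saturated ring carbons. The product should therefore lie above the open chain, and the forecaster inferred that the transition state would come late. The forecaster pictured the new bond and the shift of the double bonds going on in a single sweep, so the path should run in one stage. The forecaster judged closures of this kind to be intrinsically slow, and it thought that an unfavourable reaction energy would add to the climb.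

Now I walk the path. Two conventions come in here. For the energies, what follows is electronic energy at B3LYP-D3(BJ)/def2-SVP in the gas phase wherever nothing else is named, with each barrier counted from the minimum at the reactant end of the path. For the bonds, bond orders are Wiberg bond orders in the IAO basis.

I watch the gap between the two chain ends. On the way up, at 27% of the stretch of the path in which the bonds change the electronic energy at B3LYP-D3(BJ)/def2-SVP in the gas phase is 56.4 kcal/mol above the minimum at the reactant end of the path, with C5-C8 at 2.44 Å (bond order 0.25).

Where is the top? The calculation puts it like this: the transition state comes at 46% of the stretch of the path in which the bonds change. Its height comes out as a 59.6 kcal/mol barrier in electronic energy above the minimum at the reactant end of the path at B3LYP-D3(BJ)/def2-SVP in the gas phase. The second level of theory, on the same geometry, gives a 60.0 kcal/mol barrier in electronic energy above the minimum at the reactant end of the path at ωB97M-V/def2-TZVP//B3LYP-D3(BJ)/def2-SVP in the gas phase.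

I keep my eye on the same gap just past the top. There, at 51% of the stretch of the path in which the bonds change the electronic energy at B3LYP-D3(BJ)/def2-SVP in the gas phase is 59.4 kcal/mol above the minimum at the reactant end of the path, with C5-C8 at 2.23 Å (bond order 0.47).

Now the forecast, item by item. On the height of the climb: the blind forecast of 42.0 kcal/mol for the barrier in electronic energy above the minimum at the reactant end of the path at B3LYP-D3(BJ)/def2-SVP in the gas phase came out 17.6 kcal/mol too low. On where the top sits: the blind forecast that the transition state would be late does not hold: judged by how far the bond changes have come, the transition state is central. On the course of the bond changes: the forecast that the path would run in one stage holds: along the path the bonds change in one stage.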